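How high is the barrier for splitting dihydrogen across this molecule, and how close did a forecast from the structures alone come?

Let us begin with the forecaster's position. It saw no number of the calculation, only the drawn structures, the bonds that change, the level and the medium. Before it lay the reaction `[H]/[N:9]=[C:3](N)/[C-:4]=[O+:1]\[H].[H][H]>>N[CH:3]1[CH:4]([OH:1])[NH:9]1`. Partner A is `[H]/[N:9]=[C:3](N)/[C-:4]=[O+:1]\[H]`, which bears O1, C3, C4 and N9, and partner B is `[H][H]`, which bears Ha and Hb. On partner A, C4 carries a formal negative charge and O1 carries a formal positive charge and a hydrogen. C4 is bonded to C3, which bears an amino group and a double bond to N9. The product carries a three-membered ring of two carbons and one nitrogen. Three bonds form, C4-Hb, C3-Ha and C4-N9, and Hb-Ha breaks. C3-N9 and C4-O1 each drop to a single bond.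

The forecaster reasoned that C4 would behave like a carbene carbon and attack dihydrogen. It reasoned that the other hydrogen would go to C3 and free N9 to bond with C4. It thought the amino group on C3 would make that carbon less willing to take a hydrogen. The forecaster argued that closing the three-membered ring would add further cost. It expected a barrier higher than that of a simple carbene insertion into dihydrogen, because three bonds would form and one would break in a single motion. The forecaster expected a short C4-Hb distance at the transition state, and it expected C3-Ha to be still long, since C3 would be the more reluctant carbon. It judged that the transition state should be central.

Now to the calculation, one item at a time. For the climb itself, barriers are counted from the complex of the two partners; unless something else is named they are given in electronic energy, in the gas phase, at ωB97M-V/def2-TZVP//B3LYP-D3(BJ)/def2-SVP. On the geometries optimised at B3LYP-D3(BJ)/def2-SVP, the saddle point's and those of the minima on both sides, the barrier in electronic energy above the complex of the two partners in the gas phase comes to 67.3 kcal/mol at B3LYP-D3(BJ)/def2-SVP, 69.2 kcal/mol at M06-2X/def2-TZVP and 70.2 kcal/mol at ωB97M-V/def2-TZVP. The blind forecast of 48.0 kcal/mol for the barrier in electronic energy above the complex of the two partners at ωB97M-V/def2-TZVP//B3LYP-D3(BJ)/def2-SVP in the gas phase came out 22.2 kcal/mol too low.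

The cost of distorting each partner comes next: the electronic distortion energy of partner A at B3LYP-D3(BJ)/def2-SVP in the gas phase, 50.6 kcal/mol, is larger than that of partner B, 21.6 kcal/mol. Set against that is an electronic interaction energy of -6.2 kcal/mol between the two distorted partners at the transition state at B3LYP-D3(BJ)/def2-SVP in the gas phase. Between the ends of the path the calculation has a reaction energy in electronic energy between the minima at the two ends of the path at ωB97M-V/def2-TZVP//B3LYP-D3(BJ)/def2-SVP in the gas phase that comes to -47.8 kcal/mol.

Now the lengths. The optimised transition state has C4-Hb at 1.38 Å at the transition state. The forecast of 1.35 Å for C4-Hb came out 0.03 Å too short, which counts as a hit. For the other hydrogen, the same structure has C3-Ha at 2.09 Å. The forecast of 1.55 Å for C3-Ha came out 0.54 Å too short. The remaining two bonds on the list of those that form or break show C4-N9 at 1.52 Å and Hb-Ha at 1.07 Å.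

Let us turn to the electrons. Charges are IAO charges and bond orders are Wiberg bond orders in the IAO basis, at B3LYP-D3(BJ)/def2-SVP. Which way does charge move between the partners? The frontier orbitals are the place to begin: the gap from the HOMO of partner B to the LUMO of partner A at B3LYP-D3(BJ)/def2-SVP, 9.8 eV, is larger than the gap from the HOMO of partner A to the LUMO of partner B at B3LYP-D3(BJ)/def2-SVP, 7.7 eV. Partner A has given up 0.24 e of charge at the transition state, and partner B has taken up 0.24 e of charge at the transition state. On one atom of partner B, the calculation shows -0.01 e on Ha at the reactant end of the path, then -0.37 e on Ha at the transition state. On its other atom it shows 0.00 e on Hb at the reactant end of the path, then 0.13 e on Hb at the transition state.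

Finally, how far has each bond come? C4-N9 has covered 90% of the way to its product bond order, and C3-Ha has covered 18% of the way to its product bond order. C4-Hb has covered 52% of the way to its product bond order, and Hb-Ha has covered 58% of the way to its product bond order. On average the four forming and breaking bonds stand at 54% of their change in bond order. The blind forecast that the transition state would be central holds: this is a central transition state.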